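`C/[N+:9]([CH2-:3])=[CH:8]/[C:5](C)=O.NC(=O)[CH:4]=[CH2:6]`

Bonds to make: C8-C6 and C3-C4, as drawn in `C/[N+:9]([CH2-:3])=[CH:8]/[C:5](C)=O.NC(=O)[CH:4]=[CH2:6]>>C[N:9]1[CH2:3][C@@H:4](C(N)=O)[CH2:6][C@H:8]1[C:5](C)=O`. Nothing has to break outright, and C6-C4 drops to a single bond.

Start with the left partner. It holds a chain of three atoms, C3, N9 and C8. C3 is a methylene end with a formal minus, N9 carries the formal plus and a methyl group, and N9 is double-bonded to C8. C8 holds one hydrogen and the acetyl group, whose carbonyl carbon is C5. The right partner is a primary amide on a two-carbon alkene unit: C6 is the terminal methylene, and C4 holds one hydrogen and the amide group.

Now join the ends. C3 bonds to C4 and C8 bonds to C6, so the two ends of the chain are tied across the two alkene carbons and a ring closes. Count the ring in the drawn product: N9, C3, C4, C6, C8, which makes five atoms, four carbons and one nitrogen.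

Note the pairing. The methylene end C3 meets the amide-bearing carbon, and the acetyl-bearing C8 meets the terminal methylene C6. So in the product C6 stands between the two substituted ring carbons, C4 with the amide group and C8 with the acetyl group. N9 keeps its methyl group and ends up neutral, with three single bonds: to the methyl carbon, to C3 and to C8. The formal plus and minus of the left partner are gone. The product as drawn has stereocentres at C4 and C8. Both new bonds belong to the same step, and its saddle point has exo shape.

No structure was relaxed in a solvent: each number there rests on single points at the gas-phase geometries and is set against the gas phase; energies are electronic, at B3LYP-D3(BJ)/def2-SVP, the barrier counted from the complex of the two partners; 0.5 kcal/mol or less counts as about the same. For this step the calculation gives a barrier of 6.4 kcal/mol in the gas phase. With the conductor-like model, acetonitrile raises the barrier by 0.6 kcal/mol; toluene raises it by 0.4 kcal/mol: the second counts as about the same as in the gas phase. With SMD, acetonitrile raises the barrier by 0.6 kcal/mol; toluene raises it by 0.5 kcal/mol: the second counts as about the same as in the gas phase. For each solvent the two continuum models, the conductor-like one and SMD, give barriers within 0.5 kcal/mol of each other. The charges are IAO charges. The labelled atoms as drawn are C3 and C8, the two ends of the three-atom chain, N9 between them, C5, the acetyl carbonyl carbon on C8, and C4 and C6, the two alkene carbons; at them C8-C6 and C3-C4 form, C6-C4 drops to a single bond, and C8-C5 and C3-N9 are drawn single on both sides. At the transition state the labelled atoms bear about as much charge, signs aside, as at the reactant end of the path. Take 100 steps computed alike whose labelled atoms bear about as much charge, signs aside, at the transition state: acetonitrile in the conductor-like model lowers the barrier in 51 of them, leaves it about the same in 33 and raises it in 16; this step is among the 16 with the higher barrier; in SMD acetonitrile raises this step's barrier.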